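`CC(C)/[CH:4]=[S+:6]/[O-:8].FC(F)(F)[CH:1]=[CH2:7]>>CC(C)[C@@H:4]1[S:6][O:8][CH2:7][C@H:1]1C(F)(F)F`

`CC(C)/[CH:4]=[S+:6]/[O-:8].O=C[CH:1]=[CH2:7]>>CC(C)[C@H:4]1[S:6][O:8][CH2:7][C@@H:1]1C=O`

As drawn, from left to right, either reaction is a 1,3-dipolar cycloaddition of a sulfine (a thiocarbonyl oxide) to an alkene.

The single change between the two structures is the group on C1: a trifluoromethyl group in the trifluoromethyl member, a formyl group in the formyl member. The dipole is the same sulfine in both, an open chain of C4, S6 and O8 with C4 double-bonded to S6, a formal positive charge on S6 and a formal negative charge on O8. C4 bears an isopropyl group and one hydrogen. The partner is a monosubstituted alkene with the double bond C1-C7, where C7 is a terminal methylene carbon and C1 bears one hydrogen and the changed group. In both members two bonds form, C4-C1 and O8-C7. C4-S6 drops to a single bond, and C1-C7 drops to a single bond. The changed group stands directly on C1, an atom that gains a new bond. Each product is a saturated five-membered ring, an oxathiolane, running C4, S6, O8, C7, C1 and back to C4, with no formal charges. The isopropyl group stands on C4, and the trifluoromethyl or formyl group stands on the neighbouring ring atom C1.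

No lower barrier is named where the two lie within 1.0 kcal/mol; a barrier means, for both members, the height above the separated molecules; the geometries come from B3LYP-D3(BJ)/def2-SVP for both levels; electronic energy and the gas phase hold for every barrier here.

At M06-2X/def2-TZVP the barrier is 18.8 kcal/mol for the trifluoromethyl member and 15.4 kcal/mol for the formyl member; the formyl member's is the lower by 3.4 kcal/mol.

For the trifluoromethyl member the barrier at ωB97M-V/def2-TZVP is 19.0 kcal/mol, for the formyl member it is 16.1 kcal/mol; the gap is 2.9 kcal/mol, and the lower barrier is the formyl member's.

Going from M06-2X/def2-TZVP to ωB97M-V/def2-TZVP, the barrier of the trifluoromethyl member moves by +0.2 kcal/mol, that of the formyl member by +0.7 kcal/mol; the gap, the formyl member's barrier less the trifluoromethyl member's, goes from -3.4 kcal/mol to -2.9 kcal/mol: a move of 0.5 kcal/mol.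

Taking the counted pairs of the class together, 481 pairs of 378 reactions, the same change of level moves a barrier by 0.3 kcal/mol in the median and a pair's gap by 0.2 kcal/mol, sizes without sign; eight of ten gaps move by 0.4 kcal/mol or less; 337 of the pairs have a gap that is called at M06-2X/def2-TZVP: at ωB97M-V/def2-TZVP the order is kept in 320 of these, turned round in none and too close to call in 17; the count holds this pair too.

As for a further pair of this class, the estimate of the gap at ωB97M-V/def2-TZVP is the gap at M06-2X/def2-TZVP, to within 0.4 kcal/mol in eight cases of ten; a single barrier moves further, though by less than twice as much: 0.3 kcal/mol in the median against 0.2 kcal/mol; the 0.4 kcal/mol comes from the spread of the gaps' moves and holds nothing of the error of either level.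

This pair's gap moves by 0.5 kcal/mol, beyond the 0.4 kcal/mol that eight of ten keep; the pair's order holds: the formyl member has the lower barrier at M06-2X/def2-TZVP and at ωB97M-V/def2-TZVP.

How often such an estimate holds was counted on some computed cases of the class; for further cases it may hold less often.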